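I read the step as drawn: `COC(=O)[CH-:3][S@@+:9](C)[CH2:6][C:1](C(F)(F)C(F)(F)F)=[CH2:2]>>COC(=O)[C@H:3]([CH2:2][C:1](C(F)(F)C(F)(F)F)=[CH2:6])[S:9]C`. On the left, C3 carries the ester group and one hydrogen, and it bears a formal negative charge. C3 is bonded to S9. S9 bears a formal positive charge and is bonded to three carbons: C3, a methyl carbon and C6. C6 is a methylene carbon bonded to C1. C1 carries the pentafluoroethyl group and is double-bonded to C2, a methylene end. The chain runs C3, S9, C6, C1, C2.

On the right, C3 holds the ester group, one hydrogen, S9 and C2, and it is a stereocentre as drawn. S9 keeps its methyl group and is no longer bonded to C6. The formal charges are gone. C1 still carries the pentafluoroethyl group, and its double bond now goes to C6. C2 is now a methylene carbon between C1 and C3. Both sides hold the same atoms, so nothing leaves and nothing joins.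

So I can name the changes. C2-C3 forms. C6-S9 breaks. C1-C6 rises to a double bond. C2-C1 drops to a single bond. I commit to these four changes.

The step drawn here, read from left to right, is a [2,3]-sigmatropic rearrangement of an allylic sulfonium or ammonium ylide.

That settles the drawing. I now walk the path from the reactant end to the product end. What follows is electronic energy at B3LYP-D3(BJ)/def2-SVP in the gas phase wherever nothing else is named, with each barrier counted from the minimum at the reactant end of the path. By bond order is meant the Wiberg bond order in the IAO basis, by charge the IAO charge.

I watch C2-C3 and C6-S9 throughout. 1% into the stretch of the path in which the bonds change, the electronic energy at B3LYP-D3(BJ)/def2-SVP in the gas phase stands at 2.5 kcal/mol above the minimum at the reactant end of the path; C2-C3 is 3.23 Å long (bond order 0.03), C6-S9 is 1.96 Å long (0.72).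

Where does the transition state lie? The transition state is reached at 45% of the stretch of the path in which the bonds change.

What do C2-C3 and C6-S9 look like at that point? 45% into the stretch of the path in which the bonds change, the electronic energy at B3LYP-D3(BJ)/def2-SVP in the gas phase stands at 7.1 kcal/mol above the minimum at the reactant end of the path; C2-C3 is 2.56 Å long (bond order 0.24), C6-S9 is 2.34 Å long (0.42).

How high is that top? The calculation finds a barrier of 7.1 kcal/mol in electronic energy above the minimum at the reactant end of the path at B3LYP-D3(BJ)/def2-SVP in the gas phase. Beside it stands a barrier of 15.2 kcal/mol in electronic energy above the minimum at the reactant end of the path at ωB97M-V/def2-TZVP//B3LYP-D3(BJ)/def2-SVP in the gas phase.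

How far have the two bonds moved at the transition state? At the transition state the two forming and breaking bonds stand, on average, at 35% of their change in bond order; under 40% counts as early and over 60% as late, so it is early; the per cent of the stretch measures something else, the place on the way. Along the path the bonds change in one stage.

I go on along the path. C3 and C2 are my atoms again, then C6 and S9. 98% into the stretch of the path in which the bonds change, the electronic energy at B3LYP-D3(BJ)/def2-SVP in the gas phase stands at 20.0 kcal/mol below the minimum at the reactant end of the path; C2-C3 is 1.59 Å long (bond order 0.92), C6-S9 is 2.93 Å long (0.04). At 98% of that stretch the path is not yet at its end: the energy there lies 16.0 kcal/mol above the minimum at the product end of the path. The step has a reaction energy in electronic energy between the minima at the two ends of the path at B3LYP-D3(BJ)/def2-SVP in the gas phase that comes to -36.0 kcal/mol.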